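`FC(F)(F)/[CH:5]=[CH:7]/[CH:3]=[CH2:4].NC(=O)[CH:2]=[CH2:9]`

Look with me at the ring in which everything happens: six atoms, C2, C5, C7, C3, C4 and C9, and the saddle point is exo with the diene s-cis. The diene `[CH2:4]=[CH:3]/[CH:7]=[CH:5]/C(F)(F)F` carries a trifluoromethyl group on C5; its partner `[CH2:9]=[CH:2]C(N)=O` carries the amide group on C2. Read the labelled reaction `FC(F)(F)/[CH:5]=[CH:7]/[CH:3]=[CH2:4].NC(=O)[CH:2]=[CH2:9]>>NC(=O)[C@H:2]1[C@H:5](C(F)(F)F)[CH:7]=[CH:3][CH2:4][CH2:9]1` and follow the bonds. C4-C9 forms and C5-C2 forms. C4-C3, C7-C5 and C9-C2 each drop to a single bond, while C3-C7 rises to a double bond. The product `NC(=O)[C@@H]1CCC=C[C@H]1C(F)(F)F` is a cyclohexene.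

Now, how high is the barrier? And which number do you mean when you say that? We need a convention before any energy appears: the level is ωB97M-V/def2-TZVP//B3LYP-D3(BJ)/def2-SVP in the gas phase and the energies are given in electronic energy, unless something else is named; a barrier is counted from the separated molecules. Under that convention the saddle point stands at a barrier of 16.5 kcal/mol in electronic energy above the separated molecules at ωB97M-V/def2-TZVP//B3LYP-D3(BJ)/def2-SVP in the gas phase.

What comes of it when you walk through the kinds of energy? The vibrational ground state enters, and you have a barrier of 18.9 kcal/mol in electronic energy with zero-point energy above the separated molecules at ωB97M-V/def2-TZVP//B3LYP-D3(BJ)/def2-SVP in the gas phase. With thermal terms you arrive at a barrier of 17.7 kcal/mol in enthalpy above the separated molecules at ωB97M-V/def2-TZVP//B3LYP-D3(BJ)/def2-SVP in the gas phase. The next stop on the walk is a barrier of 32.9 kcal/mol in free energy (harmonic, 1 atm) above the separated molecules at ωB97M-V/def2-TZVP//B3LYP-D3(BJ)/def2-SVP in the gas phase. As for the size of that step, going from electronic energy to free energy (harmonic, 1 atm) at B3LYP-D3(BJ)/def2-SVP in the gas phase raises the barrier, counted from the separated molecules, by 16.3 kcal/mol.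

What is the treatment of low modes after Grimme? Each vibration's entropy is placed between that of a harmonic oscillator and that of a free rotor, closer to the rotor the softer the vibration is, while zero-point energy and enthalpy stay harmonic. For our saddle point this treatment yields a barrier of 33.3 kcal/mol in free energy (low modes after Grimme, 1 atm) above the separated molecules at ωB97M-V/def2-TZVP//B3LYP-D3(BJ)/def2-SVP in the gas phase. Change the standard state as well and you read a barrier of 31.5 kcal/mol in free energy (low modes after Grimme, 1 M) above the separated molecules at ωB97M-V/def2-TZVP//B3LYP-D3(BJ)/def2-SVP in the gas phase.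

What do other levels say on the same geometries? Side by side, on the geometries optimised at B3LYP-D3(BJ)/def2-SVP, the saddle point's and those of the minima on both sides, the barrier in electronic energy above the separated molecules in the gas phase comes to 8.3 kcal/mol at B3LYP-D3(BJ)/def2-SVP, 6.6 kcal/mol at PBE0-D3(BJ)/def2-SVP, 12.5 kcal/mol at ωB97X-D/def2-SVP, 17.7 kcal/mol at ωB97X-D/def2-TZVP and 16.5 kcal/mol at ωB97M-V/def2-TZVP. Measured against the geometry's own level, set against B3LYP-D3(BJ)/def2-SVP, PBE0-D3(BJ)/def2-SVP//B3LYP-D3(BJ)/def2-SVP lowers the barrier, counted from the separated molecules, by 1.7 kcal/mol, both in electronic energy in the gas phase. In turn, set against B3LYP-D3(BJ)/def2-SVP, ωB97X-D/def2-SVP//B3LYP-D3(BJ)/def2-SVP raises the barrier, counted from the separated molecules, by 4.3 kcal/mol, both in electronic energy in the gas phase. With the other basis, set against B3LYP-D3(BJ)/def2-SVP, ωB97X-D/def2-TZVP//B3LYP-D3(BJ)/def2-SVP raises the barrier, counted from the separated molecules, by 9.5 kcal/mol, both in electronic energy in the gas phase.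

And a surrounding medium? For toluene, going from the gas phase to the SMD (solvation model based on density) continuum model of toluene at B3LYP-D3(BJ)/def2-SVP, in electronic energy, raises the barrier, counted from the separated molecules, by 1.6 kcal/mol. For acetonitrile, going from the gas phase to the SMD (solvation model based on density) continuum model of acetonitrile at B3LYP-D3(BJ)/def2-SVP, in electronic energy, raises the barrier, counted from the separated molecules, by 3.0 kcal/mol.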